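I need two new bonds in `FC(F)(F)[C:5]#[N+:2][O-:3].C1CC[C:7](=[O:4])C1>>FC(F)(F)[C:5]1=[N:2][O:3][C:7]2(CCCC2)[O:4]1`: C5-O4 and O3-C7. No bond has to break: each atom keeps its old neighbours. The step drawn here, read from left to right, is a 1,3-dipolar cycloaddition of a nitrile oxide to a carbonyl group.

One partner is `[O-:3][N+:2]#[C:5]C(F)(F)F`. C5 carries the trifluoromethyl group and is drawn with a triple bond to N2. N2 has a formal plus charge and is joined to O3, which has a formal minus charge. So the chain C5, N2, O3 has two ends, C5 and O3. Those are the two atoms of this partner that take on new neighbours.

The other partner is `[O:4]=[C:7]1CCCC1`. It is a ring of five carbons. C7 is the ring carbon with the double bond to O4. So C7 and O4 are the two atoms of this partner that take on new neighbours. I pair them up: C5 goes with O4, and O3 goes with C7.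

Now the right side, `FC(F)(F)[C:5]1=[N:2][O:3][C:7]2(CCCC2)[O:4]1`. It holds a new ring of five atoms. I walk round it: C5, N2, O3, C7, O4, and back to C5. C7 belongs to both rings of this molecule. O4-C7 drops to a single bond. C5-N2 is drawn double on this side. N2 and O3 carry no formal charge here.

That settles the drawing. I fix the terms for the energies. The setting, unless another is named: electronic energy, B3LYP-D3(BJ)/def2-SVP, the gas phase, with a barrier measured from the complex of the two partners. I fix the terms for the bonds as well. The bond orders are of Wiberg's kind, in the IAO basis.

I watch two pairs of atoms: C5 with O4, and O3 with C7. 3% of the way along the stretch of the path in which the bonds change, the electronic energy at B3LYP-D3(BJ)/def2-SVP in the gas phase lies 11.4 kcal/mol above the complex of the two partners; C5-O4 measures 2.22 Å (bond order 0.07), O3-C7 measures 2.65 Å (0.05).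

Where does the transition state lie? 33% of the stretch of the path in which the bonds change lies before the transition state. Judged by how far the bond changes have come at the transition state, 28% on average (under 40% early, over 60% late), the transition state is early; the per cent of the stretch says where it lies on the way, which is another measure. The path runs in one stage.

How high is the barrier? The calculation gives a 19.5 kcal/mol barrier in electronic energy above the complex of the two partners at B3LYP-D3(BJ)/def2-SVP in the gas phase, and beside it a 19.9 kcal/mol barrier in electronic energy above the complex of the two partners at ωB97M-V/def2-TZVP//B3LYP-D3(BJ)/def2-SVP in the gas phase.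

How long are C5-O4 and O3-C7 at the transition state? 33% of the way along the stretch of the path in which the bonds change, the electronic energy at B3LYP-D3(BJ)/def2-SVP in the gas phase lies 19.5 kcal/mol above the complex of the two partners; C5-O4 measures 1.86 Å (bond order 0.37), O3-C7 measures 2.38 Å (0.20).

From the point at 33% of that stretch the energy has 44.8 kcal/mol yet to fall to the minimum at the product end of the path. The step has a -25.3 kcal/mol reaction energy in electronic energy between the minima at the two ends of the path at B3LYP-D3(BJ)/def2-SVP in the gas phase. On the same geometries the more reliable ωB97M-V/def2-TZVP gives this step a reaction energy of -35.6 kcal/mol.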